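Let us put two molecules on the board, `Br[C:1]([CH:8]=[CH2:9])=[CH2:7]` and `CC(C)CC[CH:6]=[O:2]`, and ask what they can make. C1 carries the bromine and is joined to C7 and C8; the aldehyde brings C6 and O2. There are two ways of joining them, and we write the para one out: `Br[C:1]([CH:8]=[CH2:9])=[CH2:7].CC(C)CC[CH:6]=[O:2]>>CC(C)CC[C@H:6]1[CH2:9][CH:8]=[C:1](Br)[CH2:7][O:2]1`. Here C9-C6 and C7-O2 form. The meta one reads `Br[C:1]([CH:8]=[CH2:9])=[CH2:7].CC(C)CC[CH:6]=[O:2]>>CC(C)CC[C@H:6]1[CH2:7][C:1](Br)=[CH:8][CH2:9][O:2]1`, and now C7-C6 and C9-O2 form. Either way a ring of six atoms closes, with one oxygen and five carbons in it. In both drawings C6-O2, C1-C7 and C8-C9 drop to single bonds and C1-C8 rises to a double bond.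

Each way of joining splits again by name, endo or exo, and the bonds as drawn stay the same under that name. That gives four paths from one pair of molecules: exo para, endo para, exo meta and endo meta. The para paths end at `CC(C)CC[C@H]1CC=C(Br)CO1`; the exo meta path ends at `CC(C)CC[C@H]1CC(Br)=CCO1` and the endo meta path at `CC(C)CC[C@@H]1CC(Br)=CCO1`. The two meta products are drawn as mirror images, but the hand is arbitrary: each path gives both enantiomers.

To talk about progress we need a measure: bond orders are Wiberg bond orders in the IAO basis, at B3LYP-D3(BJ)/def2-SVP. Three things are open for us. How far have the new bonds come at each saddle point? How high is each barrier? Which paths stand apart, and by how much?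

We start with exo para. The optimised structure has lengths of 2.09 Å for C9-C6 and 2.00 Å for C7-O2 at the transition state of the exo para path, and on average the two forming bonds stand at 41% of their change in bond order. Its saddle point carries a synchronicity of 0.93 at the transition state of the exo para path.

Now we swap the name and keep the bonds, which brings us to endo para. In the calculation this path has lengths of 2.06 Å for C9-C6 and 1.99 Å for C7-O2 at the transition state of the endo para path, and on average the two forming bonds stand at 43% of their change in bond order. The same structure carries a synchronicity of 0.92 at the transition state of the endo para path.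

Over to the meta pair, with its other two bonds, and exo again. Here the geometry has lengths of 2.08 Å for C7-C6 and 2.03 Å for C9-O2 at the transition state of the exo meta path, and on average the two forming bonds stand at 41% of their change in bond order. Next to that we write a synchronicity of 0.88 at the transition state of the exo meta path.

That leaves endo meta, whose saddle point shows lengths of 2.05 Å for C7-C6 and 2.02 Å for C9-O2 at the transition state of the endo meta path, and on average the two forming bonds stand at 42% of their change in bond order. We note a synchronicity of 0.87 at the transition state of the endo meta path.

Where do these four saddle points stand along their paths? The transition state is central in all four paths.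

Now we put energies on the board, and the convention comes with them: here the level is ωB97M-V/def2-TZVP//B3LYP-D3(BJ)/def2-SVP in the gas phase, energies are told in electronic energy and a barrier is measured from the separated molecules, save where something else is named. We write the four barriers down the side of the board, in rising order of the barrier in electronic energy above the separated molecules at ωB97M-V/def2-TZVP//B3LYP-D3(BJ)/def2-SVP in the gas phase: the endo meta path, 25.3 kcal/mol; the exo meta path, 26.8 kcal/mol, and the endo para path, 27.0 kcal/mol, about the same; the exo para path, 28.8 kcal/mol.

Take the meta pair, where endo and exo share their bonds. The endo meta path is favoured over the exo meta path, of the paths computed. Put as a gap, the barrier in electronic energy above the separated molecules at ωB97M-V/def2-TZVP//B3LYP-D3(BJ)/def2-SVP in the gas phase of the exo meta path lies 1.5 kcal/mol above that of the endo meta path.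

Now the two endo paths, which differ in the bonds they make. The barrier in electronic energy above the separated molecules at ωB97M-V/def2-TZVP//B3LYP-D3(BJ)/def2-SVP in the gas phase of the endo meta path lies 1.7 kcal/mol below that of the endo para path. For the diagonal of our square, endo meta and exo para, the barrier in electronic energy above the separated molecules at ωB97M-V/def2-TZVP//B3LYP-D3(BJ)/def2-SVP in the gas phase of the exo para path lies 3.5 kcal/mol above that of the endo meta path.

Do the products tell the four apart? In rising order of the reaction energy in electronic energy between the separate, relaxed molecules of the two sides at ωB97M-V/def2-TZVP//B3LYP-D3(BJ)/def2-SVP in the gas phase: the endo meta path, -28.6 kcal/mol, and the exo meta path, -28.6 kcal/mol, and the endo para path, -28.3 kcal/mol, and the exo para path, -28.3 kcal/mol, about the same.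

One more pass over the same four paths remains for the board. Exo para shows a barrier of 23.9 kcal/mol in electronic energy above the separated molecules at B3LYP-D3(BJ)/def2-SVP in the gas phase on the exo para path, and endo para shows a barrier of 20.9 kcal/mol in electronic energy above the separated molecules at B3LYP-D3(BJ)/def2-SVP in the gas phase on the endo para path. Exo meta has a barrier of 21.8 kcal/mol in electronic energy above the separated molecules at B3LYP-D3(BJ)/def2-SVP in the gas phase on the exo meta path, and endo meta has a barrier of 20.1 kcal/mol in electronic energy above the separated molecules at B3LYP-D3(BJ)/def2-SVP in the gas phase on the endo meta path.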